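Look first at what sits on the reacting atoms in `CO[c:7]1[cH:5][cH:6]o[cH:2]1.FC(F)(F)c1cccc([CH:9]=[O:1])c1>>CO[C:7]1=[CH:5][C@H:6]2O[C@@H:2]1[C@H:9](c1cccc(C(F)(F)F)c1)[O:1]2`. On the five-membered ring, C7 carries the methoxy group and has C5 and C2 as its ring neighbours. C2 and C6 are the two carbons bonded to the ring oxygen, and each of them has one hydrogen. In the other molecule, C9 is the aldehyde carbon, double-bonded to O1 and joined to a benzene ring with the trifluoromethyl group in the meta position.

Which bonds have to change? C2-C9 forms and C6-O1 forms. C9-O1, C2-C7 and C5-C6 drop to single bonds, and C7-C5 rises to a double bond. The step drawn here, read from left to right, is a hetero-Diels-Alder reaction of a diene with a heterodienophile. At the saddle point the reacting atoms form a ring of six atoms, and the shape is exo.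

Where was that saddle point found? It was optimised at B3LYP-D3(BJ)/def2-SVP, along with the minima on both sides, and every other level you meet today is a single point on those geometries. For the energies, here the level is B3LYP-D3(BJ)/def2-SVP in the gas phase, energies are told in electronic energy and a barrier is measured from the separated molecules, save where something else is named. So you have two questions. How high is this barrier at each level? And what energy separates the two sides?

Take the shifts one level at a time. Begin with the level that keeps the parent functional and swaps the basis set. With B3LYP-D3(BJ)/def2-SVP as the reference, B3LYP/6-31G(d)//B3LYP-D3(BJ)/def2-SVP gives a barrier, counted from the separated molecules, that is 5.8 kcal/mol higher, in electronic energy in the gas phase (this shift includes the effect of dropping the dispersion correction). The next level keeps the reference's basis set and changes the functional. With B3LYP-D3(BJ)/def2-SVP as the reference, PBE0-D3(BJ)/def2-SVP//B3LYP-D3(BJ)/def2-SVP gives a barrier, counted from the separated molecules, that is 4.4 kcal/mol lower, in electronic energy in the gas phase. The remaining two change functional and basis set alike. With B3LYP-D3(BJ)/def2-SVP as the reference, M06-2X/6-311+G(d,p)//B3LYP-D3(BJ)/def2-SVP moves the barrier, counted from the separated molecules, by no more than 0.1 kcal/mol, in electronic energy in the gas phase: the two values count as about the same. With B3LYP-D3(BJ)/def2-SVP as the reference, ωB97X-D/def2-TZVP//B3LYP-D3(BJ)/def2-SVP gives a barrier, counted from the separated molecules, that is 3.0 kcal/mol higher, in electronic energy in the gas phase.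

Now for the barriers themselves, in the same order. Your reference carries an 18.6 kcal/mol barrier at B3LYP-D3(BJ)/def2-SVP in the gas phase, in electronic energy, above the separated molecules. Then comes a 24.4 kcal/mol barrier at B3LYP/6-31G(d)//B3LYP-D3(BJ)/def2-SVP in the gas phase, in electronic energy, above the separated molecules. Next you read a 14.2 kcal/mol barrier at PBE0-D3(BJ)/def2-SVP//B3LYP-D3(BJ)/def2-SVP in the gas phase, in electronic energy, above the separated molecules. After that stands an 18.7 kcal/mol barrier at M06-2X/6-311+G(d,p)//B3LYP-D3(BJ)/def2-SVP in the gas phase, in electronic energy, above the separated molecules. The list closes with a 21.6 kcal/mol barrier at ωB97X-D/def2-TZVP//B3LYP-D3(BJ)/def2-SVP in the gas phase, in electronic energy, above the separated molecules.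

And the two sides of the reaction? The reference has a reaction energy of 2.9 kcal/mol at B3LYP-D3(BJ)/def2-SVP in the gas phase, in electronic energy, between the separate, relaxed molecules of the two sides. Then you get a reaction energy of 7.5 kcal/mol at B3LYP/6-31G(d)//B3LYP-D3(BJ)/def2-SVP in the gas phase, in electronic energy, between the separate, relaxed molecules of the two sides. The next entry is a reaction energy of -5.4 kcal/mol at PBE0-D3(BJ)/def2-SVP//B3LYP-D3(BJ)/def2-SVP in the gas phase, in electronic energy, between the separate, relaxed molecules of the two sides. After it comes a reaction energy of -2.5 kcal/mol at M06-2X/6-311+G(d,p)//B3LYP-D3(BJ)/def2-SVP in the gas phase, in electronic energy, between the separate, relaxed molecules of the two sides. The calculation closes with a reaction energy of 1.2 kcal/mol at ωB97X-D/def2-TZVP//B3LYP-D3(BJ)/def2-SVP in the gas phase, in electronic energy, between the separate, relaxed molecules of the two sides. Outside that comparison, ωB97M-V/def2-TZVP, which benchmarks usually find more accurate, gives this step a barrier of 18.8 kcal/mol and a reaction energy of -2.8 kcal/mol on the same geometries. In electronic energy the step is therefore downhill, not uphill.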